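How far along its path does the saddle point of this step lie, and does this step go with the others of its class?

Let us begin at the reactant end of the path, before any bond has started to change. The step as drawn is `C[C@:3]1([CH:4]=O)[CH:6]=[CH:5][CH:9]=[C:7]1C1CCC1>>C[C:3]1=[CH:6][CH:5]=[CH:9][C@@:7]1(C1CCC1)[CH:4]=O`. As drawn, from left to right, this step is a [1,5]-sigmatropic shift of an acyl group around a cyclopentadiene ring.

Take the reactant. Its five-membered ring holds C3, C6, C5, C9 and C7. The ring has two double bonds, C5-C6 and C7-C9, and the single bond C9-C5 joins them. C3 is the one saturated ring carbon. It carries two groups outside the ring: a methyl group and a formyl group, whose carbon is C4. C7 is a ring neighbour of C3, and it carries a cyclobutyl group, a four-membered ring of carbons. C6, C5 and C9 each carry one hydrogen.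

What has to change on the way to the product? The formyl group moves from C3 to the neighbouring ring carbon C7. C4-C3 breaks, and C4-C7 forms. That makes one bond broken and one bond formed. The formyl group travels whole: its carbon-oxygen double bond is drawn the same on both sides, and C4 keeps its hydrogen.

The ring answers with a shift of its double bonds. C3-C6 rises to a double bond. C9-C5 rises to a double bond. C7-C9 drops to a single bond. C5-C6 drops to a single bond.

Now read the product. The ring still has five members, and C7 is its saturated carbon, bearing both the formyl group and the cyclobutyl group. C3 keeps its methyl group and is now a carbon of the ring double bond C3-C6. So the ring carbon that the formyl group leaves bears a methyl group, and the ring carbon that receives it bears a cyclobutyl group.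

Between these two structures lies the saddle point, with C4 between C3 and C7. How far have C4-C7 and C4-C3 come there, and where does that place this step among the steps of its class?

How far a bond has come means the share that it has made of its change in Wiberg bond order between the path's two ends; energies are electronic, at B3LYP-D3(BJ)/def2-SVP, in the gas phase, counted from the minimum at the reactant end of the path. The barrier comes to 21.8 kcal/mol, the reaction energy to -1.3 kcal/mol. The saddle point in numbers: C4-C7 1.92 Å (bond order 0.41) and C4-C3 1.91 Å (bond order 0.42). On the mean the two forming and breaking bonds have come 49% of their way at the saddle point; the 97 steps of its class computed alike show a median of 50%, eight of ten between 48% and 52%: this step lies at the lower edge of that span, within a point of its end. Of these steps the half with a reaction energy of -1.7 kcal/mol or under has its saddle points at a median of 49%, the other half at 50%: within a point of each other: in this class the two halves do not part; this step is of the half with the higher reaction energies. Three classes, computed alike and ordered by their median reaction energies, each with that median and, behind it, the median of how far the bonds have come at its saddle points: a 1,3-dipolar cycloaddition of a nitrile oxide to an alkene, 1,474 steps: -34.6 kcal/mol, 26%; a hetero-Diels-Alder reaction of a diene with a heterodienophile, 616 steps: -15.4 kcal/mol, 43%; this step's class, 97 steps: -1.7 kcal/mol, 50%. In this step's class the bonds have come within 2 points of the class's median in eight of ten or more of the steps: so much to allow for on a next step of the class. At the more reliable ωB97M-V/def2-TZVP the median reaction energy for the 1,3-dipolar cycloaddition of a nitrile oxide to an alkene would be about -45 kcal/mol in place of -34.6 kcal/mol.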